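Note to self, reading the drawing `CC(C)C/[N:3]=[CH:8]/[CH:1]=[N+:6]=[N-:9]>>CC(C)C[n:3]1[cH:8][cH:1][n:6][n:9]1`: an isobutyl group sits on N3, the imine nitrogen, and N9, the terminal nitrogen of the diazo group, carries no substituent at all. As drawn, from left to right, this step is a ring closure of an alpha-diazoimine to a 1,2,3-triazole. The left side is one open-chain molecule, with the imine at one end and the diazo group at the other, a formal plus charge on N6 and a formal minus charge on N9. The right side is one molecule as well: a five-membered ring with three adjacent nitrogens, the isobutyl group on a nitrogen at the end of that run, and no formal charges. The one new bond is N3-N9, which joins the imine nitrogen to the terminal diazo nitrogen and closes the ring. No drawn bond breaks. N3-C8 and C1-N6 drop to single bonds, and C8-C1 rises to a double bond. A reaction energy here is the product side's energy less the reactant side's, taken between the reactant and the product, each at its lowest located minimum; throughout this class one molecule becomes another; everything here is at B3LYP-D3(BJ)/def2-SVP in the gas phase, the geometries and harmonic frequencies too. The electronic reaction energy of this step, -22.9 kcal/mol, becomes -20.4 kcal/mol with zero-point energy: the correction amounts to +2.5 kcal/mol. Zero-point energy is what vibrations hold even at absolute zero; no molecule is gained or lost here, so the correction reflects stiffer or softer vibrations, not more or fewer of them. Over all 14,077 computed steps in which one molecule becomes another, whatever their class, none larger than 26 non-hydrogen atoms, 0.0 kcal/mol is the median correction, and from -0.9 kcal/mol to +1.8 kcal/mol lie four in five; a step of an unknown class can go by its electronic reaction energy alone, give or take 1.8 kcal/mol. Within the class, over 92 counted steps, the correction has its median at +2.1 kcal/mol; +1.8 kcal/mol to +2.5 kcal/mol holds four of five; this step's own correction lies at the upper end of that range. The reaction energy with zero-point energy of a further step of this class is estimated by its electronic reaction energy plus 2.1 kcal/mol, the margin being 0.4 kcal/mol, that range's farthest reach from its median; neither margin says how accurate a reaction energy is at this level: each measures the spread of the correction. On this step the coarser rule adds nothing: -22.9 kcal/mol against -20.4 kcal/mol computed, 2.5 kcal/mol apart, outside the coarser rule's margin of 1.8 kcal/mol. The class's rule on this step: -22.9 kcal/mol plus 2.1 kcal/mol gives -20.8 kcal/mol, 0.4 kcal/mol from the computed -20.4 kcal/mol, inside the class's margin of 0.4 kcal/mol; here the class's rule comes nearer.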